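Bonds to make and break, read off `[H]/N=[CH:3]/[N:1](C)C[CH:4]=[C:6]=C>>[H]/N=[CH:3]/[C:6](=C)[C@@H:4]1C[N:1]1C`: C3-C6 and N1-C4 form, N1-C3 breaks. In this step a carbon-carbon bond forms, a carbon-nitrogen bond forms, a carbon-nitrogen bond breaks and a carbon-carbon double bond becomes a single bond; the steps of its class, steps that start from one molecule, taken from two public data sets and computed anew, all share this pattern of bonds between the same elements. Membership goes by the changing bonds and by which of them share an atom, not by what else the molecule bears; the largest member has 10 non-hydrogen atoms.

The reactant is a formamidine with an allene chain on nitrogen. N1 is a tertiary nitrogen: it bears a methyl group, the amidine carbon C3 and a methylene group. C3 carries one hydrogen and a double bond to the unlabelled nitrogen, which has its own hydrogen. The methylene group is bonded to C4, the allene carbon with one hydrogen. C4 has a double bond to C6, the middle carbon of the allene, and C6 has another double bond to a methylene end. At the saddle point the reacting atoms N1, C3, C6 and C4 form a ring of four atoms. C4-C6 drops to a single bond in the same step. The product is an aziridine: the new N1-C4 bond closes a ring of three atoms, made of N1, C4 and the methylene carbon. N1 now bears the methyl group and the two ring carbons. C4 bears hydrogen, N1, the ring methylene and C6, and is a stereocentre as drawn. C6 bears C4, a double-bonded methylene and, through the new C3-C6 bond, C3, which is now an imine carbon.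

Geometries from B3LYP-D3(BJ)/def2-SVP; on them electronic energies in the gas phase, barriers from the minimum at the reactant end of the path. This step's barrier is 75.7 kcal/mol at B3LYP/def2-SVP and 74.3 kcal/mol at B3LYP-D3(BJ)/def2-SVP: it moves by -1.4 kcal/mol. Of its class 182 steps are computed alike: for them that move has a median of -0.7 kcal/mol, and eight of ten lie between -1.8 kcal/mol and +0.2 kcal/mol: this step lies inside that span. Here the allowance outweighs the class's median move, -0.7 kcal/mol; take the barrier at B3LYP/def2-SVP of a next step computed alike and add the median of its class; the barrier at B3LYP-D3(BJ)/def2-SVP should lie within 1.1 kcal/mol of that: of the steps counted, eight of ten or more bear that out. With nothing added this step's barrier at B3LYP/def2-SVP lies 1.4 kcal/mol from the one at B3LYP-D3(BJ)/def2-SVP; the class's median brings it to 75.0 kcal/mol, which is 0.7 kcal/mol off: within the allowance. This step is itself among the 182 steps counted.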